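What can I read from the structures of this step before any number comes in?

A good deal, if we go slowly. Begin with the groups at the reacting atoms in the drawing: `CCOC(=O)C[C@:3]1([F:2])[N:4]=[N:6]1>>CCOC(=O)C[C:3][F:2].[N:4]#[N:6]`. As drawn, from left to right, this step is a loss of dinitrogen from a diazirine to a carbene.

The left side is a single molecule. Its three-membered ring is made of one carbon, C3, and two nitrogens, N4 and N6, and the ring's double bond lies between the two nitrogens. The fluorine F2 sits directly on C3, and so does a methylene group. That methylene group stands between C3 and the ester group, an ethyl ester. N4 and N6 carry no substituent of their own. No formal charge is drawn on any atom, on either side.

Now the right side, which holds two molecules. The first is dinitrogen, made of N4 and N6, with a triple bond between them where the left side draws a double bond. The second is the carbene, in which C3 has two bonds in all.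

Reading from left to right, C3-N4 breaks and C3-N6 breaks, and the ring is gone. No bond appears between atoms that were apart on the left; the one new feature is the third bond between N4 and N6.

Everything here is at B3LYP-D3(BJ)/def2-SVP in the gas phase, the geometries and harmonic frequencies too; both reaction energies are differences between the separate, relaxed molecules of the two sides, product side less reactant side; the class is one in which one molecule becomes two. A correction of -4.4 kcal/mol leads from this step's reaction energy of 14.0 kcal/mol in electronic energy to 9.6 kcal/mol with zero-point energy. Splitting one molecule into two turns some vibrations into free motion; each vibration holds zero-point energy even at absolute zero, and the product side carries less of that energy. Taking every class together, over 8,144 computed steps in which one molecule becomes two, none larger than 24 non-hydrogen atoms, the median of the corrections is -3.8 kcal/mol and four in five fall between -5.0 kcal/mol and -2.4 kcal/mol; without a class to go by, the estimate is the electronic reaction energy less 3.8 kcal/mol, give or take 1.4 kcal/mol. In this one class 107 steps are counted: median correction -4.1 kcal/mol, four fifths of them between -4.4 kcal/mol and -3.2 kcal/mol; the step told here stands at the lower end of that range. With the class known, take 4.1 kcal/mol off a further step's electronic reaction energy to get the one with zero-point energy, with a margin of 0.9 kcal/mol, as far as that range reaches from the median; both margins are on the correction between the two kinds of energy, neither on the level's own error. Here the rule by the count of molecules yields 10.2 kcal/mol and the calculation 9.6 kcal/mol: a gap of 0.6 kcal/mol, inside that rule's margin of 1.4 kcal/mol. Worked with the class's median, 14.0 kcal/mol less 4.1 kcal/mol comes to 9.9 kcal/mol, 0.3 kcal/mol from the computed 9.6 kcal/mol, inside the class's margin of 0.9 kcal/mol; the nearer estimate is the class's. B3LYP-D3(BJ)/def2-SVP puts this step's electronic reaction energy too high: on the same geometries ωB97M-V/def2-TZVP gives +7.3 kcal/mol.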